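Bonds to make and break: all of them can be read off the labels of `[H]/N=[C:2](/C)[C:1](=O)[NH:9]O>>[H]/N=[CH:2]/C.O=[C:1]=[N:9]O`. By its class are meant the steps of two public data sets, computed anew, that share its pattern of bonds formed, broken and changed in order between the same elements. One bond has to be made, C2-H9, and two have to be broken, N9-H9 and C1-C2. One molecule goes in and two come out. The reactant is a neutral open chain. C2 is an imine carbon: it has a double bond to the imine nitrogen, which carries one hydrogen, and it also bears a methyl group and C1. C1 is a carbonyl carbon, with a double bond to its oxygen and single bonds to C2 and N9. N9 is the nitrogen of a hydroxamic acid unit: besides C1, it bears a hydroxy group and H9, its one hydrogen. None of the reacting atoms carries a formal charge as drawn. H9 has to travel from N9 to C2, and C2 has to part from C1. At the saddle point the reacting atoms form a ring of four atoms, running C1, C2, H9, N9. The imine double bond, the methyl group, the carbonyl oxygen and the hydroxy group stay attached as drawn. On the product side, C2 bears the former H9 where it bore C1, which gives the imine `[H]/N=C/C`. N9-C1 rises to a double bond, and C1 now has two double bonds, one to N9 and one to its oxygen: this is the isocyanate `O=C=NO`, with the hydroxy group on its nitrogen. The geometries come from B3LYP-D3(BJ)/def2-SVP; the barriers, electronic energies in the gas phase, count from the minimum at the reactant end of the path. This step's barrier reads 80.7 kcal/mol at M06-2X/def2-TZVP and 80.1 kcal/mol at ωB97M-V/def2-TZVP, a move by -0.6 kcal/mol. Of its class 175 steps are computed alike: for them that move has a median of -0.5 kcal/mol, and eight of ten lie between -2.0 kcal/mol and +0.7 kcal/mol: this step lies inside that span. The class's median move, -0.5 kcal/mol, is small: what counts on a next step of this class computed alike is the allowance: the barrier at M06-2X/def2-TZVP with the median added came within 1.5 kcal/mol of the barrier at ωB97M-V/def2-TZVP in eight of ten or more of these steps. For this step the sum is 80.2 kcal/mol and the barrier at ωB97M-V/def2-TZVP 80.1 kcal/mol: 0.1 kcal/mol apart, within the allowance; with nothing added the two barriers lie 0.6 kcal/mol apart; this step is itself among the 175 steps counted.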